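I read the bonds first. `[Au+:4]<-1(<-[C:1](#[C:5]1C)c1cc(C(/C=C/c2nc3c(nc2)cccc3)=O)ccc1[NH2:3])<-[C:2]1N(c2c(C)cc(C)cc2C)CCN1c1c(C)cc(C)cc1C>>[Au:4]([C:1]1=[C:5]([NH2+:3]c2ccc(cc12)C(/C=C/c1cnc2ccccc2n1)=O)C)<-[C:2]1N(CCN1c1c(cc(C)cc1C)C)c1c(cc(C)cc1C)C`. As the drawing has it, C5-N3 forms while Au4-C5 breaks. That closes a five-membered ring through N3, C5, C1 and two aryl carbons. Now the metal. Au4 holds the alkyne side-on through C1 and C5. C1 carries the aryl ring, and C5 carries the methyl. N3 is an amine on the aryl carbon next to the one bearing C1. An acyl group sits para to N3, and its enone chain ends in a quinoxaline. The step is the attack of an ortho heteroatom on an aryl alkyne bound to gold. What else sits on Au4? At the start Au4 holds a dimesityl imidazolidinylidene carbene. I note C2 as its carbene carbon. The origin of the geometries and energies is OrbMol v2 (a neural network potential). The whole holds a single positive charge in all, and the counterion was left out.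

The forecaster had the drawing, the kind of step, the method and a note on the starting form, and no number. The forecaster pictured the cationic gold, held by a strongly donating carbene, gripping the alkyne side-on and then slipping toward C1 as N3 came in, which left C5 as the electrophilic end. It judged the five-membered closure a real but middling cost, with a short tether and an alkyne that had to bend a good way before overlap was good. It saw the para acyl group pull on the nitrogen lone pair and weaken N3 as a nucleophile, while the carbene donor tempered the alkyne, and both pushed the barrier up. For the product it weighed a strong gold-vinyl sigma bond and a new ring that it mistook for aromatic (N3 is tetrahedral there, with no lone pair to share) against charge left on an ammonium-like nitrogen, poorly stabilised with a withdrawing acyl group on the ring. It therefore settled on mild exothermicity. A mildly downhill step with a middling barrier suggested a fairly central saddle point, perhaps slightly late, with Au4-C5 well stretched toward its nonbonded value.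

Now I turn to the calculation. OrbMol v2 aims to copy ωB97M-V/def2-TZVPD, and a small network trained at this level on like steps corrected the electronic energies. The electronic energies hold no zero-point energy. Gas-phase electronic energy is meant, measured from the first minimum. I read a climb of 17.7 kcal/mol to the saddle point. A single initial conformer lies behind the barrier. For the barrier the forecast was 17.0 kcal/mol, 0.7 kcal/mol too low. Counted from the start, the final form is 1.1 kcal/mol lower. For the end minus the start the forecast stood at -6.0 kcal/mol, 4.9 kcal/mol too low.

Now the geometry, and I take the breaking bond first. Au4-C5 runs from 2.24 Å in the reactant form to 2.82 Å in the transition state and to 3.13 Å in the product form. The guess for Au4-C5 at the saddle point, 2.65 Å, lay 0.17 Å too short. Then the forming bond. C5-N3 runs from 2.30 Å at the saddle point to 1.53 Å in the product form. The guess of 1.98 Å for C5-N3 in the transition structure ended up 0.32 Å too short. I check the slip toward C1. Au4-C1 reads 2.08 Å at the saddle point, against 2.23 Å in the reactant form and 2.05 Å in the product form. The angle Au4-C1-C5 runs from 74° in the reactant form to 113° at the saddle point and to 135° in the product form. Then the alkyne itself. C1-C5 is 1.23 Å in the reactant form, 1.26 Å in the transition structure and 1.33 Å in the product form. Last, the carbene. Au4-C2 is 2.04 Å in the reactant form, 2.04 Å in the transition structure and 2.05 Å in the product form. The angle C2-Au4-C1 is 168° at the saddle and 169° in the product form. The earlier and later steps of the cycle were left out.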